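`N#CC[N:6]=[N+:9]=[N-:2].COC(OC)/[CH:5]=[CH:3]\C`

Both reactions start from the same azide, `N#CC[N:6]=[N+:9]=[N-:2]`, with a cyanomethyl group on N6. Its partner is an alkene with a methyl group on C3 and a varied group on C5. In `COC(OC)/[CH:5]=[CH:3]\C` that group is dimethoxymethyl, joined to C5 through carbon, and the two oxygens sit on that carbon. In `CC(C)(C)O/[CH:5]=[CH:3]\C` it is tert-butoxy, joined to C5 through its oxygen. The drawn reaction of the dimethoxymethyl member is `N#CC[N:6]=[N+:9]=[N-:2].COC(OC)/[CH:5]=[CH:3]\C>>COC(OC)[C@@H:5]1[N:6](CC#N)[N:9]=[N:2][C@@H:3]1C`. Two bonds form in each member: N6-C5 and N2-C3, which close a five-membered ring. The varied group sits on C5, an atom that gains a bond.

What should this one change do to the reaction? The forecaster reasoned that the azide would act as the acceptor and the alkene as the donor. It thought that the oxygen lone pair of the tert-butoxy group would conjugate with the double bond and push electron density into it. The forecaster thought that the oxygens of the dimethoxymethyl group would act only inductively. The forecaster concluded that the tert-butoxy member would have the lower barrier, and it guessed a definite gap between the two.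

Unless the sentence names something else, read every energy as electronic energy at ωB97M-V/def2-TZVP on geometries from B3LYP-D3(BJ)/def2-SVP in the gas phase and every barrier as measured from the separated molecules. On the ordering of the pair, the blind forecast that the tert-butoxy member would have the lower barrier holds: the barrier in electronic energy above the separated molecules at ωB97M-V/def2-TZVP//B3LYP-D3(BJ)/def2-SVP in the gas phase for the dimethoxymethyl member, 17.1 kcal/mol, is higher than that for the tert-butoxy member, 16.0 kcal/mol. The blind forecast of 4.0 kcal/mol for the gap by which the tert-butoxy member would lie below the other, both barriers taken in electronic energy above the separated molecules at ωB97M-V/def2-TZVP//B3LYP-D3(BJ)/def2-SVP in the gas phase, came out 2.9 kcal/mol too large. In the calculation, the barrier in electronic energy above the separated molecules at ωB97M-V/def2-TZVP//B3LYP-D3(BJ)/def2-SVP in the gas phase of the tert-butoxy member lies 1.1 kcal/mol below that of the dimethoxymethyl member.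

Where does each step end? With the ring closed, the reaction energy in electronic energy between the separate, relaxed molecules of the two sides at ωB97M-V/def2-TZVP//B3LYP-D3(BJ)/def2-SVP in the gas phase for the dimethoxymethyl member, -37.6 kcal/mol, and that for the tert-butoxy member, -37.3 kcal/mol, are about the same. The calculation also holds a second pair of barriers: the barrier in electronic energy above the separated molecules at B3LYP-D3(BJ)/def2-SVP in the gas phase for the dimethoxymethyl member, 9.2 kcal/mol, and that for the tert-butoxy member, 8.5 kcal/mol, are about the same.

The transition states come next, each with a ring of five reacting atoms. For the bonds in them, by bond order is meant the Wiberg bond order in the IAO basis, at B3LYP-D3(BJ)/def2-SVP. The transition state is early in both members.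

The varied group stands on C5. The bond to ask about there is N6-C5, between C5 and the nitrogen that bears the cyanomethyl group. The share of its change in bond order that N6-C5 has made at the transition state of the dimethoxymethyl member, 32%, is larger than that at the transition state of the tert-butoxy member, 21%.

What of the other new bond, at the carbon with the methyl group? It is N2-C3, joining that carbon to the terminal nitrogen. The share of its change in bond order that N2-C3 has made at the transition state of the tert-butoxy member, 44%, is larger than that at the transition state of the dimethoxymethyl member, 38%. Within the tert-butoxy member, at the transition state of the tert-butoxy member, N2-C3 is further along than N6-C5.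

How evenly do the two bonds change? The synchronicity at the transition state of the tert-butoxy member, 0.65, is smaller than that at the transition state of the dimethoxymethyl member, 0.91. Set side by side, the mean share of their change in bond order that the two forming bonds have made at the transition state of the dimethoxymethyl member, 35%, and that at the transition state of the tert-butoxy member, 32%, are about the same.

Does the share made by N6-C5 go along with the barrier in this pair?

In this pair the lower barrier in electronic energy above the separated molecules at ωB97M-V/def2-TZVP//B3LYP-D3(BJ)/def2-SVP in the gas phase goes with the smaller share of its change in bond order that N6-C5 has made at the transition state.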